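Start at the reactant end of the path, before any bond has started to change. The molecule there is `C[C@H:7](c1ccccc1)/[CH:9]=[CH:8]\[CH:2]=[CH2:4]`, an open chain with two double bonds, C9-C8 and C2-C4, joined through the single bond C8-C2.

What sits at the two ends of this diene? At one end stands C7, a saturated carbon bonded to C9. It bears four different substituents: a methyl group, a phenyl group, the hydrogen H7 and the unsaturated chain that starts at C9. C7 is therefore a stereocentre. At the other end stands C4, a terminal methylene carbon with two hydrogens. C9, C8 and C2 each carry one hydrogen and no other group. As drawn, C7 and C2 stand on the same side of the double bond C9-C8.

Where does the path end? The molecule at the product end is `C/[C:7](c1ccccc1)=[CH:9]/[CH:8]=[CH:2]\[CH3:4]`.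

What name does the change between these two structures have?

As drawn, from left to right, this step is a [1,5]-sigmatropic hydrogen shift.

Which bonds are involved? H7 moves from C7 to C4, the terminal carbon of the chain. The bond H7-C7 breaks, and the bond H7-C4 forms. Along the carbon chain, four bonds change their order. C7-C9 rises to a double bond, C9-C8 drops to a single bond, C8-C2 rises to a double bond, and C2-C4 drops to a single bond. Both double bonds of the diene thus shift by one position along the chain.

What do the reacting atoms bear in the product? C7 keeps its methyl and phenyl groups but now has only three substituents, one of them joined by a double bond, so the stereocentre is gone. The phenyl group now stands directly on a carbon of the diene. As drawn, it lies on the same side of the double bond C7-C9 as C8. C4 now carries three hydrogens, so it has become a methyl group, and the chain ends in a methyl group on C2. As drawn, C9 and C4 stand on the same side of the double bond C8-C2.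

Energies are electronic, at B3LYP-D3(BJ)/def2-SVP in the gas phase, counted from the minimum at the reactant end of the path; how far a bond has come means the share made of its change in Wiberg bond order between the path's two ends.

The barrier comes to 30.9 kcal/mol, the reaction energy to -6.8 kcal/mol.

At the saddle point H7-C4 measures 1.45 Å (bond order 0.46) and H7-C7 measures 1.45 Å (bond order 0.45).

There the two forming and breaking bonds have come 50% of their way on the mean; in its class, 508 steps computed alike, the median is 49% and eight of ten lie between 47% and 51%: this step lies at the upper edge of that span, within a point of its end.

Up to a reaction energy of -3.4 kcal/mol, their median, these steps make up the half with the lower reaction energies, with saddle points at a median of 49%; the other half at 50%: within a point of each other: in this class the two halves do not part; this step is of the half with the lower reaction energies.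

Three classes, computed alike and ordered by their median reaction energies, each with that median and, behind it, the median of how far the bonds have come at its saddle points: 78 steps of the kind a Diels-Alder reaction with an alkyne as the dienophile: -54.9 kcal/mol, 29%; 90 steps of the kind a Wolff rearrangement: -23.2 kcal/mol, 40%; this step's own class, 508 steps: -3.4 kcal/mol, 49%.

In this step's class the bonds have come within 2 points of the class's median in eight of ten or more of the steps: so much to allow for on a next step of the class. At the more reliable ωB97M-V/def2-TZVP the median reaction energy for the Wolff rearrangement would be about -33 kcal/mol in place of -23.2 kcal/mol.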